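The bonds to be made in `C=C/[CH:7]=[N+:5](/C)[CH2-:2].Cl[C:6]#[CH:1]>>C=C[C@H:7]1[N:5](C)[CH2:2][C:6](Cl)=[CH:1]1` are C7-C1 and C2-C6. As drawn, from left to right, this step is a 1,3-dipolar cycloaddition of an azomethine ylide to an alkyne. Two molecules stand on the left. In the ylide, the nitrogen N5 carries a methyl group and a formal positive charge. C7 is double-bonded to N5 and bears one hydrogen and a vinyl group, and C2 is a methylene end with a formal negative charge, singly bonded to N5. Its partner is chloroacetylene, whose triple bond C1-C6 has hydrogen on C1 and chlorine on C6. One molecule stands on the right: a neutral five-membered ring of N5, C2, C6, C1 and C7. In this ring C7-N5 drops to a single bond, and C1-C6 is a double bond. No bond breaks outright. C7, with its vinyl group, is a stereocentre as drawn. Both levels are run on one set of geometries, from B3LYP-D3(BJ)/def2-SVP; by reaction energy is meant the difference between the separate, relaxed molecules of the two sides; electronic energies in the gas phase are used throughout. From M06-2X/def2-TZVP to ωB97M-V/def2-TZVP this step's reaction energy goes from -83.6 kcal/mol to -90.0 kcal/mol; that is a shift of -6.4 kcal/mol. Within the class, over 482 counted steps, the median shift is -5.5 kcal/mol, with eight of ten between -6.7 kcal/mol and -4.3 kcal/mol; this step, one of those counted, lies inside that span. Given a further step of the class, the estimate of the reaction energy at ωB97M-V/def2-TZVP is the value at M06-2X/def2-TZVP less 5.5 kcal/mol, allowing 1.2 kcal/mol, that span's farthest reach from its median; the margin tells how well the one level can stand in for the other in this class, not how accurate either is. On this step: -83.6 kcal/mol less 5.5 kcal/mol gives -89.1 kcal/mol; at ωB97M-V/def2-TZVP the calculation gives -90.0 kcal/mol; the difference, 0.9 kcal/mol, is inside the margin.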